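Bonds to break in `c1ccc(C[n:5]2[n:1][n:2][c:3](-c3ccccc3)[n:6]2)cc1>>c1ccc(C[N-:5][N+:6]#[C:3]c2ccccc2)cc1.[N:1]#[N:2]`: C3-N2 and N5-N1. Bonds to make: none from scratch. C3-N6 and N1-N2 are both present in the ring and end up as triple bonds.

As drawn, from left to right, this step is a loss of dinitrogen from a 2,5-disubstituted tetrazole to a nitrile imine.

The reactant is one neutral molecule built around a five-membered ring of four nitrogens and one carbon. Going round the ring from the substituted nitrogen, the atoms run N5, N1, N2, C3, N6, and then back to N5. That gives five ring links, and the step changes four of them. The fifth, joining N6 to N5, stays in the product.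

Substituents: N5 carries a benzyl group, attached through its methylene carbon, and C3 carries a phenyl group directly. N1, N2 and N6 carry no substituent, so each of them has only its two ring neighbours. The benzyl and phenyl rings stand outside the list of changing bonds.

Note where the two breaking bonds lie. They sit at the two ends of N1-N2, with N1 attached to N5 and N2 attached to C3, so cutting both releases N1 and N2 as one unit, a neutral molecule of dinitrogen with a triple bond between them. The ring is gone and an open chain remains: the phenyl group on C3, a triple bond from C3 to N6, a formal positive charge on N6, and a formal negative charge on N5, which keeps its benzyl group.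

Barriers from the reactant at its lowest located minimum, in electronic energy, in the gas phase, on geometries optimised at B3LYP-D3(BJ)/def2-SVP. +1.1 kcal/mol: by so much this step's barrier moves from M06-2X/def2-TZVP, 49.2 kcal/mol, to ωB97M-V/def2-TZVP, 50.3 kcal/mol. Over 125 steps of the class, computed alike, that change has a median of +1.2 kcal/mol; its middle eight tenths run from +0.7 kcal/mol to +1.9 kcal/mol: this step lies inside that span. The barrier at M06-2X/def2-TZVP with the class's median added came within 0.7 kcal/mol of the barrier at ωB97M-V/def2-TZVP in eight of ten or more of these steps: allow for as much on a next step of the class. This step's own sum, 50.4 kcal/mol, misses its barrier at ωB97M-V/def2-TZVP by 0.1 kcal/mol: within the allowance.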